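How high is the barrier of this step, and what margin do I keep for a further step of its sort?

Start from the drawing, `N[C@@H:4](O)[O:6][CH:3]=O>>N[C:4](O)=[O:6].O=[CH2:3]`, and from what sits on its reacting atoms: C4 bears an amino group, a hydroxyl group and the hydrogen H4, and its neighbour across O6, the carbon C3, bears a hydrogen of its own and a doubly bonded oxygen.

The steps classed with this one are steps that start from one molecule, taken from two public data sets and computed anew; they share one pattern of bonds with it: a carbon-hydrogen bond forms, a carbon-hydrogen bond breaks, a carbon-oxygen bond breaks and a carbon-oxygen single bond becomes a double bond.

The sorting looks at the changing bonds and at which of them share an atom, at nothing beyond in the molecule; the members hold up to 9 non-hydrogen atoms.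

Now to this member. The starting material is a single molecule, a formate ester: O6 is the ester oxygen, linking the formyl carbon C3 to C4, and the drawing gives C4 a defined configuration as a stereocentre. On the right of the arrow stand two molecules. H4 is the atom that changes partners: the C4-H4 bond breaks and the C3-H4 bond forms. The C3-O6 bond breaks as well, and with it goes the link between the two parts of the ester. The C4-O6 bond rises to a double bond. At the saddle point the reacting atoms C3, H4, C4 and O6 form a ring of four atoms. What is new in the products is this: C4 now bears a carbonyl oxygen beside its amino and hydroxyl groups, which makes that molecule carbamic acid, and C3 now bears two hydrogens beside its doubly bonded oxygen, which makes the other molecule formaldehyde.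

B3LYP-D3(BJ)/def2-SVP for energies, geometries and harmonic frequencies alike, an ideal gas at 298.15 K and 1 atm; in this class one molecule passes through the saddle point, and barriers count from the minimum at the reactant end of the path.

From electronic to Gibbs free energy a barrier adds three changes: zero-point energy, thermal enthalpy, and entropy times minus the temperature.

This step's barrier: 51.6 kcal/mol in electronic energy, 48.8 kcal/mol in free energy; the correction is -2.8 kcal/mol.

Among 63 steps of this class the correction runs from -5.7 kcal/mol to -2.8 kcal/mol in four cases of five, with -4.1 kcal/mol as its median; the step told here lies at the upper end of that range.

To estimate a further step of this class, take 4.1 kcal/mol off its electronic barrier and expect to be within 1.6 kcal/mol, as for at least four in five counted steps.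

For this step the median correction gives 47.5 kcal/mol, the computed barrier 48.8 kcal/mol: a gap of 1.3 kcal/mol, inside the margin.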